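Of the four drawn bonds that change in this step, which have moved by the time the saddle point is reached, and which still wait?

The step as drawn is `C[Se:9]C1CCCC1.FC(F)(F)[C:1](=[O:2])[O:8][OH:7]>>C[Se@:9](C1CCCC1)=[O:7].FC(F)(F)[C:1]([OH:2])=[O:8]`. The step drawn here, read from left to right, is an oxidation of a selenide to the selenoxide by a peracid. Partner A is `C[Se:9]C1CCCC1`, which bears Se9, and partner B is `[O:2]=[C:1]([O:8][OH:7])C(F)(F)F`, which bears C1, O2, H7, O7 and O8.

In partner A, Se9 carries a methyl group and a cyclopentyl ring, and it has no bond to oxygen. In partner B, C1 bears the trifluoromethyl group, the carbonyl oxygen O2 and the peroxide oxygen O8, and O8 is joined to O7, which holds H7. Two bonds form, Se9-O7 and H7-O2, and two break, O7-O8 and O7-H7. The drawing also turns O8 into the carbonyl oxygen of the acid: O8-C1 rises to a double bond and C1-O2 drops to a single bond.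

Do these changes pass through an intermediate? The path runs in one stage.

What does the single saddle point look like? The optimised structure has Se9-O7 at 2.54 Å and H7-O2 at 1.90 Å and O7-H7 at 0.99 Å and O7-O8 at 1.64 Å at the transition state. The starting structure has O7-O8 at 1.43 Å at the reactant end of the path and O7-H7 at 1.00 Å.

How far has each bond come? By bond order is meant the Wiberg bond order in the IAO basis, by charge the IAO charge, at B3LYP-D3(BJ)/def2-SVP. Se9-O7 has covered 20% of the way to its product bond order at the transition state, and O7-O8 has covered 27% of the way to its product bond order. H7-O2 has covered 7% of the way to its product bond order, and O7-H7 has covered -10% of the way to its product bond order. On average the four forming and breaking bonds stand at 11% of their change in bond order, and the saddle point is early. As for the sequence, along the path O7-H7 lags behind Se9-O7, and along the path H7-O2 lags behind O7-O8.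

Which partner gives electrons as Se9-O7 forms? The frontier orbitals offer one measure: the gap from the HOMO of partner B to the LUMO of partner A at B3LYP-D3(BJ)/def2-SVP, 9.1 eV, is larger than the gap from the HOMO of partner A to the LUMO of partner B at B3LYP-D3(BJ)/def2-SVP, 3.9 eV. The charges offer another, with 0.17 e on Se9 at the reactant end of the path set beside 0.29 e on Se9 at the transition state. At the peroxide, the calculation has -0.13 e on O8 at the reactant end of the path and -0.23 e on O8 at the transition state.

How high is the climb, and where does the step end? Unless something else is named, an energy here is an electronic energy at ωB97M-V/def2-TZVP on geometries from B3LYP-D3(BJ)/def2-SVP in the gas phase and a barrier is counted from the complex of the two partners. The climb comes out as a 10.3 kcal/mol barrier at ωB97M-V/def2-TZVP//B3LYP-D3(BJ)/def2-SVP in the gas phase, in electronic energy, above the complex of the two partners. The step ends with a reaction energy of -48.2 kcal/mol at ωB97M-V/def2-TZVP//B3LYP-D3(BJ)/def2-SVP in the gas phase, in electronic energy, between the minima at the two ends of the path.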